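The structure `CC[S@@:2](=O)[O:9][CH2:7][C:1]#[C:3]C1CCCC1` puts three groups on sulfur S2: an ethyl group, a doubly bonded oxygen and the singly bonded O9. O9 is bonded to the methylene carbon C7, C7 is joined to the alkyne carbon C1, and the other alkyne carbon, C3, bears a cyclopentyl group. The change, with its atoms labelled, is `CC[S@@:2](=O)[O:9][CH2:7][C:1]#[C:3]C1CCCC1>>CC[S:2](=O)(=[O:9])[C:3](C1CCCC1)=[C:1]=[CH2:7]`. The step drawn here, read from left to right, is a [2,3] rearrangement of a propargyl sulfinate to an allenyl sulfone.

Comparing the two drawings, C3-S2 forms and C7-O9 breaks. C1-C7 rises to a double bond and O9-S2 rises to a double bond, while C3-C1 is drawn triple on the left and double on the right. S2, O9, C7, C1 and C3 make up the ring of five atoms at the transition state.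

How high does this saddle point stand? From which starting point is that height counted? What becomes of the number when the same geometries are taken to other levels of theory, and when a continuum surrounds the molecule?

The setting, unless another is named: electronic energy, ωB97M-V/def2-TZVP//B3LYP-D3(BJ)/def2-SVP, the gas phase, with a barrier measured from the reactant at its lowest located minimum. The step has to cross a 32.9 kcal/mol barrier at ωB97M-V/def2-TZVP//B3LYP-D3(BJ)/def2-SVP in the gas phase, in electronic energy, above the reactant at its lowest located minimum. The minimum at the reactant end of the path is a starting point of its own, and from it the step has a 32.9 kcal/mol barrier at ωB97M-V/def2-TZVP//B3LYP-D3(BJ)/def2-SVP in the gas phase, in electronic energy, above the minimum at the reactant end of the path.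

Turning to the level of theory, the barrier in electronic energy above the reactant at its lowest located minimum in the gas phase, always with the saddle point and the minima on both sides as optimised at B3LYP-D3(BJ)/def2-SVP, comes to 32.7 kcal/mol at B3LYP-D3(BJ)/def2-SVP, 38.5 kcal/mol at M06-2X/6-31G(d), 35.0 kcal/mol at M06-2X/def2-TZVP, 38.3 kcal/mol at ωB97X-D/def2-SVP and 32.9 kcal/mol at ωB97M-V/def2-TZVP. Three of these values can each be set against the level that produced the geometries. From B3LYP-D3(BJ)/def2-SVP to M06-2X/6-31G(d)//B3LYP-D3(BJ)/def2-SVP the barrier, counted from the reactant at its lowest located minimum, rises by 5.8 kcal/mol; both barriers are in electronic energy in the gas phase. With the larger basis of the same functional, from B3LYP-D3(BJ)/def2-SVP to M06-2X/def2-TZVP//B3LYP-D3(BJ)/def2-SVP the barrier, counted from the reactant at its lowest located minimum, rises by 2.3 kcal/mol; both barriers are in electronic energy in the gas phase. The third comparison is this one: from B3LYP-D3(BJ)/def2-SVP to ωB97X-D/def2-SVP//B3LYP-D3(BJ)/def2-SVP the barrier, counted from the reactant at its lowest located minimum, rises by 5.6 kcal/mol; both barriers are in electronic energy in the gas phase.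

The continuum is the remaining question. At B3LYP-D3(BJ)/def2-SVP, in electronic energy, a conductor-like polarizable continuum model of acetonitrile in place of the gas phase lowers the barrier, counted from the reactant at its lowest located minimum, by 1.7 kcal/mol. Next, at B3LYP-D3(BJ)/def2-SVP, in electronic energy, the SMD (solvation model based on density) continuum model of acetonitrile in place of the gas phase lowers the barrier, counted from the reactant at its lowest located minimum, by 1.1 kcal/mol. For the second solvent, at B3LYP-D3(BJ)/def2-SVP, in electronic energy, a conductor-like polarizable continuum model of toluene in place of the gas phase moves the barrier, counted from the reactant at its lowest located minimum, by 0.9 kcal/mol: the two values count as about the same. Then, at B3LYP-D3(BJ)/def2-SVP, in electronic energy, the SMD (solvation model based on density) continuum model of toluene in place of the gas phase moves the barrier, counted from the reactant at its lowest located minimum, by 0.2 kcal/mol: the two values count as about the same.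

Where does the step lead? The path ends with a -11.2 kcal/mol reaction energy at ωB97M-V/def2-TZVP//B3LYP-D3(BJ)/def2-SVP in the gas phase, in electronic energy, between the minima at the two ends of the path. The second figure is a 1.0 kcal/mol reaction energy at B3LYP-D3(BJ)/def2-SVP in the gas phase, in electronic energy, between the minima at the two ends of the path.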